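In `[NH:6]=[CH2:9].[H]/N=[C:1](\NO)[C:7](C)=O>>[H]/N=[C:1](\NO)[CH2:9][NH:6][C:7](C)=O`, C9-C1 and N6-C7 have to be made and C7-C1 has to be broken. A carbon-carbon bond forms, a carbon-nitrogen bond forms, a carbon-carbon bond breaks and a carbon-nitrogen double bond becomes a single bond: this step and the other members of its class, steps that start from two molecules, taken from a public data set and computed anew, share this pattern of bonds. For the class it counts which bonds change and which of them share an atom, nothing else in the molecules; no member has more than 10 non-hydrogen atoms. One partner is a one-carbon imine: its methylene end, C9, is doubly bonded to N6, and N6 bears one hydrogen. The other partner is built around C1, which carries three groups: a doubly bonded nitrogen with its hydrogen, a nitrogen that bears one hydrogen and a hydroxyl group, and an acetyl group attached through its carbonyl carbon C7. C7 bears a methyl group and a doubly bonded oxygen. C7-C1 breaks, and the acetyl group leaves C1. C9-C1 forms, which puts C9 on the site that C7 held. N6-C7 forms, and C9-N6 drops to a single bond. At the saddle point the reacting atoms C1, C7, N6 and C9 form a ring of four atoms. In the product C9 is a methylene group between C1 and N6, and N6 is the nitrogen of a secondary amide, with one hydrogen and the acetyl group on it. The geometries come from B3LYP-D3(BJ)/def2-SVP; the barriers, electronic energies in the gas phase, count from the separated molecules. Between B3LYP/def2-SVP and B3LYP-D3(BJ)/def2-SVP this step's barrier moves by -5.8 kcal/mol: from 60.6 kcal/mol to 54.8 kcal/mol. Among the 44 steps of its class computed alike the median move is -6.8 kcal/mol; between -8.2 kcal/mol and -5.1 kcal/mol lie eight of ten: this step lies inside that span. To estimate the barrier at B3LYP-D3(BJ)/def2-SVP of a next step computed alike, take its barrier at B3LYP/def2-SVP, add the median of the class and keep 1.7 kcal/mol as allowance; eight of ten or more of the counted steps lay inside. If nothing is added, this step's barrier at B3LYP/def2-SVP is 5.8 kcal/mol off the one at B3LYP-D3(BJ)/def2-SVP; the class's median added gives a sum of 53.8 kcal/mol, 1.0 kcal/mol away: within the allowance. This step is one of the 44 steps counted.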